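`N#C/[CH:5]=[CH:2]/[CH:6]=[CH2:7].O=[N+]([O-])[CH:9]=[CH2:1]`

Question: what does replacing the cyano group on C5 of the diene by a methyl group do to the barrier of the cycloaddition with nitroethylene, and what differs at the two transition states?

Start from the drawn structures. The cyano member is `N#C/[CH:5]=[CH:2]/[CH:6]=[CH2:7].O=[N+]([O-])[CH:9]=[CH2:1]>>N#C[C@@H:5]1[CH:2]=[CH:6][CH2:7][C@@H:9]([N+](=O)[O-])[CH2:1]1`. The methyl member is `C/[CH:5]=[CH:2]/[CH:6]=[CH2:7].O=[N+]([O-])[CH:9]=[CH2:1]>>C[C@H:5]1[CH:2]=[CH:6][CH2:7][C@H:9]([N+](=O)[O-])[CH2:1]1`. In both, the diene chain runs C5, C2, C6, C7, and the partner is `[CH2:1]=[CH:9][N+](=O)[O-]`, whose nitro group sits on C9 beside the methylene carbon C1. Two bonds form, C5-C1 and C7-C9, and they close a ring of six atoms in the exo arrangement. The varied group therefore sits directly on an atom that gains a bond. C7, at the other end of the diene, bears only hydrogen.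

The forecaster reasoned that the methyl group would push electron density into the diene and make it a good match for the nitroalkene. It reasoned that the cyano group would pull density out, leaving two mismatched partners. The cyano group was also expected to give up its conjugation with the diene as C5 becomes tetrahedral. From this the forecaster expected the methyl member to react with less effort, by a clear margin.

A word on conventions: unless something else is named, an energy here is an electronic energy at ωB97M-V/def2-TZVP on geometries from B3LYP-D3(BJ)/def2-SVP in the gas phase, and a barrier is counted from the separated molecules. On the order of the two members, the blind forecast that the methyl member would have the lower barrier holds: the barrier in electronic energy above the separated molecules at ωB97M-V/def2-TZVP//B3LYP-D3(BJ)/def2-SVP in the gas phase for the cyano member, 17.4 kcal/mol, is higher than that for the methyl member, 15.6 kcal/mol. Taken from one member to the other, the barrier in electronic energy above the separated molecules at ωB97M-V/def2-TZVP//B3LYP-D3(BJ)/def2-SVP in the gas phase of the cyano member lies 1.8 kcal/mol above that of the methyl member. The blind forecast of 3.5 kcal/mol for the gap by which the methyl member would lie below the other, both barriers taken in electronic energy above the separated molecules at ωB97M-V/def2-TZVP//B3LYP-D3(BJ)/def2-SVP in the gas phase, came out 1.7 kcal/mol too large, which counts as a hit.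

Now the transition states. The group stands on C5. The bond to ask about at once is C5-C1, and in the optimised structures C5-C1 at the transition state of the cyano member, 2.19 Å, is longer than that bond at the transition state of the methyl member, 2.14 Å. At the unsubstituted end of the diene, C7-C9 at the transition state of the cyano member, 2.31 Å, is shorter than that bond at the transition state of the methyl member, 2.39 Å. Inside each member, C5-C1 at the transition state of the cyano member, 2.19 Å, is shorter than C7-C9, 2.31 Å, and C5-C1 at the transition state of the methyl member, 2.14 Å, is shorter than C7-C9, 2.39 Å. How far the bonds have come needs a definition: bond orders are Wiberg bond orders in the IAO basis, at B3LYP-D3(BJ)/def2-SVP. By that count, the mean share of their change in bond order that the two forming bonds have made at the transition state of the methyl member, 33%, and that at the transition state of the cyano member, 35%, are about the same, and the transition state is early in both members. As to how evenly the bonds change, the synchronicity at the transition state of the cyano member, 0.90, is larger than that at the transition state of the methyl member, 0.80. At the end of the step, the reaction energy in electronic energy between the separate, relaxed molecules of the two sides at ωB97M-V/def2-TZVP//B3LYP-D3(BJ)/def2-SVP in the gas phase for the methyl member, -49.2 kcal/mol, is lower than that for the cyano member, -47.2 kcal/mol.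

Which distance at the transition state goes with the barrier in this pair?

In this pair the lower barrier in electronic energy above the separated molecules at ωB97M-V/def2-TZVP//B3LYP-D3(BJ)/def2-SVP in the gas phase goes with the longer C7-C9 distance at the transition state.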